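Let us put the step on the board and read it slowly: `CO/[C:1](=[N:8]\C)[N-:9][N+:7]#[C:5]C1OCCO1>>CO[c:1]1[n:8](C)[c:5](C2OCCO2)[n:7][n:9]1`. On the left, C1 carries a methoxy group and is bonded to N8 and N9. N8 carries a methyl group. C5 carries a dioxolane ring, attached through the ring carbon that stands between the two oxygen atoms. N9 bears the formal negative charge, N7 bears the formal positive charge, and N7 is triple-bonded to C5.

As drawn, from left to right, this step is a ring closure of an N-imidoyl nitrile imine to a 4H-1,2,4-triazole.

The drawing shows us one new bond: C5-N8 forms. The atoms N8, C1, N9, N7 and C5 make an open chain on the left, and the new bond joins its two ends, so a ring closes. No bond is lost in the drawing. The product carries a five-membered ring of three nitrogen atoms and two carbon atoms. C5 has two neighbours on the left, N7 and the dioxolane carbon, and gains N8 as a third. N8 goes from two neighbours to three. C1 keeps the methoxy oxygen, N8 and N9 as its neighbours. N7 and N9 bear no formal charge in the product as drawn. The bonds N9-C1, C5-N7 and C1-N8 stand in the new ring as well.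

Now we turn to the calculation. Unless something else is named, an energy here is an electronic energy at B3LYP-D3(BJ)/def2-SVP in the gas phase and a barrier is counted from the minimum at the reactant end of the path. Bond orders are Wiberg bond orders in the IAO basis.

How high is the climb from the reactant end? The calculation finds a barrier of 7.5 kcal/mol in electronic energy above the minimum at the reactant end of the path at B3LYP-D3(BJ)/def2-SVP in the gas phase. Beside it stands a barrier of 5.4 kcal/mol in electronic energy above the minimum at the reactant end of the path at ωB97M-V/def2-TZVP//B3LYP-D3(BJ)/def2-SVP in the gas phase.

The path runs in one stage. Where does the transition state lie? The transition state lies at 19% of the stretch of the path in which the bonds change. How far has the bond change come at that saddle point? Judged by how far the bond change has come at the transition state, 14% (under 40% early, over 60% late), the transition state is early; the per cent of the stretch says where it lies on the way, which is another measure.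

Let us put a finger on C5-N8 there: at 19% of the stretch of the path in which the bonds change, the electronic energy at B3LYP-D3(BJ)/def2-SVP in the gas phase is 7.5 kcal/mol above the minimum at the reactant end of the path, with C5-N8 at 2.42 Å (bond order 0.21).

Where along the stretch does C5-N8 reach the middle of its change? C5-N8 is half changed at 55% of the stretch of the path in which the bonds change.

Then we read C5-N8 once more: at 75% of the stretch of the path in which the bonds change, the electronic energy at B3LYP-D3(BJ)/def2-SVP in the gas phase is 14.5 kcal/mol below the minimum at the reactant end of the path, with C5-N8 at 1.73 Å (bond order 0.87).

At 75% of that stretch the path is not yet at its end: the energy there lies 40.1 kcal/mol above the minimum at the product end of the path. The step comes with a reaction energy that comes to -54.6 kcal/mol in electronic energy between the minima at the two ends of the path at B3LYP-D3(BJ)/def2-SVP in the gas phase. With the geometries unchanged, a better level, ωB97M-V/def2-TZVP, gives this step a reaction energy of -62.2 kcal/mol.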